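Which bonds have to be made and broken in `CO[C:1](=[O:3])[N-:8][N+:9]#[C:4]c1ccc(Br)cc1>>CO[c:1]1[o:3][c:4](-c2ccc(Br)cc2)[n:9][n:8]1`? The step drawn here, read from left to right, is a ring closure of an N-acyl nitrile imine to a 1,3,4-oxadiazole. The ring closes through the carbonyl oxygen of the alkoxycarbonyl group on nitrogen, not through that group's alkoxy oxygen. One bond forms, C4-O3, and no bond breaks. In the reactant, C1 is the carbon of a methoxycarbonyl group, double-bonded to O3 and single-bonded to N8. N8 bears the formal negative charge and is joined to N9, which bears the formal positive charge. N9 is drawn with a triple bond to C4, and C4 carries a phenyl ring with bromine para to it. C4 has two neighbours in the reactant and three in the product, with O3 as the new one. The product is neutral and has a five-membered ring made of C1, O3, C4, N9 and N8. In that ring, C1 carries the methoxy group and C4 the bromophenyl ring. C1-O3 drops to a single bond, N8-C1 gains double-bond character, and C4-N9, drawn triple in the reactant, is a ring bond in the product. As its zero a barrier has the reactant at its lowest located minimum; a solvent model enters by single points alone, on the geometries optimised in the gas phase; one level serves throughout, B3LYP-D3(BJ)/def2-SVP, and the energies are electronic. This step has a barrier of 11.2 kcal/mol in the gas phase and one of 12.3 kcal/mol in a conductor-like polarizable continuum model of toluene, and the shift is +1.1 kcal/mol. Among the steps counted for the class, 134 in all, the barrier shifts by a median of +0.8 kcal/mol, in eight of ten steps by +0.3 kcal/mol to +1.0 kcal/mol; this step, itself counted, lies above that span. As for a further step of this class, the barrier in the gas phase plus 0.8 kcal/mol serves as the estimate of the one in the conductor-like model of toluene, plus or minus 0.5 kcal/mol, the farthest that the span runs from its median; the margin speaks of the shift alone and leaves open whether the continuum model is right; more than half of the median shift is margin here (0.5 kcal/mol of 0.8 kcal/mol): the direction carries to a further step, the size much less so. For the step at hand, 11.2 kcal/mol plus 0.8 kcal/mol gives 12.0 kcal/mol; the calculation in the conductor-like model of toluene gives 12.3 kcal/mol, and that leaves 0.3 kcal/mol, inside the margin; the barrier in the gas phase, left as it is, lies 1.1 kcal/mol from the value computed in the conductor-like model of toluene; the margin goes by the span's longer side, so a step past the end that lies nearer the median may still be inside it.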